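In the reactant `c1ccc(/[CH:5]=[CH:1]/[O:2][CH2:6][CH:9]=[CH2:4])nc1` a pyridyl ring sits on C5, one end of the enol ether double bond C5-C1. The other end, C1, carries the ether oxygen O2, and O2 is joined through the methylene carbon C6 to the vinyl group made of C9 and C4. In the product `c1ccc([C@@H:5]([CH2:4][CH:9]=[CH2:6])[CH:1]=[O:2])nc1` the pyridyl ring is still attached to C5, which now also bears the aldehyde group built from C1 and O2 and an allyl chain attached through C4. As drawn, C5-C4 forms and O2-C6 breaks. C1-O2 rises to a double bond and so does C6-C9, whereas C5-C1 drops to a single bond and C9-C4 drops to a single bond as well. The atoms C5, C1, O2, C6, C9 and C4 make up the ring of six reacting atoms, and the arrangement treated is the chair.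

From the structures alone, the forecaster reasoned that the pyridyl group would stabilise the conjugated reactant somewhat, but that it would also take up odd-electron character developing at C5 on the way over the barrier. It therefore expected a barrier slightly under that of the unsubstituted parent ether. On timing, the forecaster argued that a lone pair on O2 should feed the developing carbonyl group and weaken O2-C6, and that the ring on C5 should delay the new bond there. The forecaster thought that O2-C6 would accordingly change before C5-C4. Because a carbonyl group is gained, it expected a strong release of energy and hence an early transition state. The forecaster pictured one passage over one transition state, which should leave no room for an intermediate.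

Two conventions are needed for following the path: what follows is electronic energy at B3LYP-D3(BJ)/def2-SVP in the gas phase wherever nothing else is named, with each barrier counted from the minimum at the reactant end of the path, and the bond orders are of Wiberg's kind, in the IAO basis and the charges are IAO charges. The place to begin is the start of the stretch, with attention on the distance between C5 and C4 and on the ether bond at O2. There, 2% into the stretch of the path in which the bonds change, the electronic energy at B3LYP-D3(BJ)/def2-SVP in the gas phase stands at 14.3 kcal/mol above the minimum at the reactant end of the path; C5-C4 is 2.67 Å long (bond order 0.04), O2-C6 is 1.49 Å long (0.87). The next thing to ask is the height of the summit. The calculation finds a barrier in electronic energy above the minimum at the reactant end of the path at B3LYP-D3(BJ)/def2-SVP in the gas phase that comes to 26.5 kcal/mol, and beside it stands a barrier in electronic energy above the minimum at the reactant end of the path at ωB97M-V/def2-TZVP//B3LYP-D3(BJ)/def2-SVP in the gas phase that comes to 31.3 kcal/mol. As to that height, the blind forecast of 25.0 kcal/mol for the barrier in electronic energy above the minimum at the reactant end of the path at B3LYP-D3(BJ)/def2-SVP in the gas phase came out 1.5 kcal/mol too low, which counts as a hit. Where does the summit lie among the bond changes? The blind forecast that the transition state would be early does not hold: judged by how far the bond changes have come, the transition state is central. Beyond the summit the same two contacts are worth inspecting again, on the product side. At that stage, 76% into the stretch of the path in which the bonds change, the electronic energy at B3LYP-D3(BJ)/def2-SVP in the gas phase stands at 13.5 kcal/mol above the minimum at the reactant end of the path; C5-C4 is 1.94 Å long (bond order 0.71), O2-C6 is 2.32 Å long (0.09). Concerning the sequence of the two bonds, the blind forecast that O2-C6 would change before C5-C4 along the path holds: along the path C5-C4 lags behind O2-C6. The remaining question is the number of stages the path has: the forecast that the path would run in one stage holds: the path has a single stage.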